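`C1CC([C:9]2([N+:4](=[O:1])[O-:6])CCCC[CH2:3]2)C1`

The bonds you have to make and break are H3-O6, H3-C3 and C9-N4, and you read them off this reaction: `C1CC([C:9]2([N+:4](=[O:1])[O-:6])CCCC[CH2:3]2)C1>>[O:1]=[N:4][OH:6].C1CC([C:9]2=[CH:3]CCCC2)C1`. As drawn, from left to right, this step is a five-centre loss of nitrous acid from a nitroalkane. What is the starting molecule? It is `[O:1]=[N+:4]([O-:6])[C:9]1(C2CCC2)CCCC[CH2:3]1`, a six-membered ring of carbons in which C9 and C3 are neighbours. C9 carries no hydrogen: its four bonds go to N4, to C3, to a ring methylene carbon and to a cyclobutyl group. C3 is itself a ring methylene carbon, and H3 is one of its two hydrogens. What does the nitro group look like as drawn? N4 bears the positive charge and has a double bond to O1 and a single bond to O6, and O6 bears the negative charge. Which atom takes the hydrogen? You can see that it is O6: H3-C3 breaks and H3-O6 forms. Where does the nitrogen part come off? At C9, where C9-N4 breaks. What is new in the products? In `[CH:3]1=[C:9](C2CCC2)CCCC1`, C3-C9 rises to a double bond inside the six-membered ring, C9 bears the cyclobutyl group as its one substituent, and C3 bears one hydrogen. The other product is nitrous acid, `[O:1]=[N:4][OH:6]`, neutral at N4 and O6. In the steps of this class one molecule passes through the saddle point; either barrier is a height above the reactant at its lowest located minimum; energies, harmonic frequencies and geometries are from B3LYP-D3(BJ)/def2-SVP, the gas ideal, 1 atm, 298.15 K. From electronic to Gibbs free energy a barrier adds three changes: zero-point energy, thermal enthalpy, and entropy times minus the temperature. The correction of -6.8 kcal/mol carries this step's electronic barrier, 46.6 kcal/mol, to the barrier in free energy, 39.8 kcal/mol. A lone molecule gives up neither its translation nor much of its rotation on the way up, so the entropy term stays small: -2.0 kcal/mol. Four in five of 94 counted steps of the class show a correction from -6.4 kcal/mol to -4.5 kcal/mol, median -5.3 kcal/mol; this step's correction lies under that range. With only the electronic barrier of a further step in hand: take off 5.3 kcal/mol, keep 1.1 kcal/mol as margin; at least four of five counted steps lay inside. Checked on this step itself: 41.3 kcal/mol from the rule, 39.8 kcal/mol from the calculation, a distance of 1.5 kcal/mol, outside the margin.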